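`C[O:3][C:2][CH2:7]C(F)(F)F`

The bonds to settle are H7-C7, which has to break, and H7-C2, which has to form, in `C[O:3][C:2][CH2:7]C(F)(F)F>>C[O:3]/[CH:2]=[CH:7]/C(F)(F)F`. I read the left side now. C2 is bonded to O3 and C7 and carries no hydrogen. The carbene centre is C2. O3 carries a methyl group. C7 carries the trifluoromethyl group, H7 and one further hydrogen. I commit to the path: H7 crosses from C7 to C2. On the right side, C7-C2 rises to a double bond.

The step drawn here, read from left to right, is a 1,2-shift of hydrogen in a singlet carbene.

Now I fix the ground. The saddle point and the minima on both sides were optimised at B3LYP-D3(BJ)/def2-SVP. Every other level is a single point on those geometries. I put down what is open. How high is the barrier at each level? What does the reaction energy come to at each level? How far do these numbers differ from level to level?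

Barriers are counted from the reactant at its lowest located minimum; unless something else is named they are given in electronic energy, in the gas phase, at B3LYP-D3(BJ)/def2-SVP. For H7 on its way from C7 to C2, the calculation gives a 24.9 kcal/mol barrier in electronic energy above the reactant at its lowest located minimum at B3LYP-D3(BJ)/def2-SVP in the gas phase. I keep the geometries and take the single points in turn, by functional and then by basis set. The first one yields a 27.9 kcal/mol barrier in electronic energy above the reactant at its lowest located minimum at B3LYP-D3(BJ)/6-31G(d)//B3LYP-D3(BJ)/def2-SVP in the gas phase. The second one brings a 27.4 kcal/mol barrier in electronic energy above the reactant at its lowest located minimum at M06-2X/6-31G(d)//B3LYP-D3(BJ)/def2-SVP in the gas phase. The third one shows a 26.7 kcal/mol barrier in electronic energy above the reactant at its lowest located minimum at M06-2X/6-311+G(d,p)//B3LYP-D3(BJ)/def2-SVP in the gas phase.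

Now the other end of the path, where `CO/C=C/C(F)(F)F` stands against `CO[C]CC(F)(F)F`. I start from the geometry's own level, and the step carries a reaction energy in electronic energy between the separate, relaxed molecules of the two sides at B3LYP-D3(BJ)/def2-SVP in the gas phase that comes to -52.4 kcal/mol. The first single point yields a reaction energy in electronic energy between the separate, relaxed molecules of the two sides at B3LYP-D3(BJ)/6-31G(d)//B3LYP-D3(BJ)/def2-SVP in the gas phase that comes to -51.0 kcal/mol. The second one brings a reaction energy in electronic energy between the separate, relaxed molecules of the two sides at M06-2X/6-31G(d)//B3LYP-D3(BJ)/def2-SVP in the gas phase that comes to -50.9 kcal/mol. The third one shows a reaction energy in electronic energy between the separate, relaxed molecules of the two sides at M06-2X/6-311+G(d,p)//B3LYP-D3(BJ)/def2-SVP in the gas phase that comes to -50.5 kcal/mol.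

Last, I set each single point beside the geometry's own level, in the same order. Taking the first one, in electronic energy in the gas phase, the change from B3LYP-D3(BJ)/def2-SVP to B3LYP-D3(BJ)/6-31G(d)//B3LYP-D3(BJ)/def2-SVP raises the barrier, counted from the reactant at its lowest located minimum, by 2.9 kcal/mol. For the second one, in electronic energy in the gas phase, the change from B3LYP-D3(BJ)/def2-SVP to M06-2X/6-31G(d)//B3LYP-D3(BJ)/def2-SVP raises the barrier, counted from the reactant at its lowest located minimum, by 2.5 kcal/mol. And for the third one, in electronic energy in the gas phase, the change from B3LYP-D3(BJ)/def2-SVP to M06-2X/6-311+G(d,p)//B3LYP-D3(BJ)/def2-SVP raises the barrier, counted from the reactant at its lowest located minimum, by 1.8 kcal/mol.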